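On seeing `C=C(N)[C:5](N)=[C:6]([NH2:9])[NH2:7]` turn into `C=C(N)[C:5](N)([NH2:7])[C-:6]=[NH2+:9]`, the forecaster thought of an amino group hopping from one carbon of a double bond to its neighbour. The drawn structures say as much. N7 sits on C6 in the starting material and on C5 in the product, so C5-N7 forms and C6-N7 breaks. C6-C5, drawn double at the start, drops to a single bond. C6-N9, drawn single at the start, rises to a double bond, and C6 ends up with a formal negative charge next to a formally positive N9.

The forecaster pictured a bridged arrangement in which N7 would be attached to C5 and C6 at once. It reasoned that such a shift should be costly because the double bond has to be given up while the nitrogen clings to two carbons. The forecaster judged the product to be an aminocarbene in disguise, propped up by N9, and expected it to lie well above the conjugated starting material. From that climb it inferred a transition state that should come late, with N7 expected closer to C5 than to C6. The barrier it expected was that of a carbene-to-alkene rearrangement taken backwards. For the lengths it guessed a partly made C5-N7 and a clearly stretched C6-N7.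

Now to the optimised saddle point. Three of the labelled atoms, C5, C6 and N7, make up the ring there, and C6-N9 lies outside it. The new bond comes first in my reading of the geometry: the calculation has C5-N7 at 1.85 Å at the transition state, against C5-N7 at 1.46 Å at the product end of the path. The blind forecast of 1.80 Å for C5-N7 at the transition state came out 0.05 Å too short, which counts as a hit. The old bond starts with C6-N7 at 1.40 Å at the reactant end of the path, and at the top of the path the structure shows C6-N7 at 1.50 Å at the transition state. On that distance, the forecast of 1.90 Å for C6-N7 came out 0.40 Å too long.

How far have the bonds come by then? A word on the measure: by bond order is meant the Wiberg bond order in the IAO basis, by charge the IAO charge, at B3LYP-D3(BJ)/def2-SVP. The saddle point carries a C5-N7 bond order of 0.47 at the transition state and a C6-N7 bond order of 0.88. Counted as progress, C5-N7 has made 43% of its change in bond order, and C6-N7 has made 22% of its change in bond order. For the pair, the two forming and breaking bonds have made 32% of their change in bond order on average. The blind forecast that the transition state would be late does not hold: this is an early transition state. The path itself has a simple form: along the path the bonds change in one stage.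

The charges tell where the electrons go on the way up. C6 begins with 0.21 e on C6 at the reactant end of the path and has -0.25 e on C6 at the transition state. Its neighbour begins with -0.06 e on C5 at the reactant end of the path and has 0.23 e on C5 at the transition state.

That leaves the energies, and a convention for them: what follows is electronic energy at ωB97M-V/def2-TZVP on geometries from B3LYP-D3(BJ)/def2-SVP in the gas phase wherever nothing else is named, with each barrier counted from the minimum at the reactant end of the path. Between the two minima the calculation finds a reaction energy in electronic energy between the minima at the two ends of the path at ωB97M-V/def2-TZVP//B3LYP-D3(BJ)/def2-SVP in the gas phase that comes to 32.5 kcal/mol. Two other functionals were tried on the same structures, and they return a 72.0 kcal/mol barrier in electronic energy above the minimum at the reactant end of the path at B3LYP-D3(BJ)/def2-SVP in the gas phase and a 70.9 kcal/mol barrier in electronic energy above the minimum at the reactant end of the path at M06-2X/def2-TZVP//B3LYP-D3(BJ)/def2-SVP in the gas phase. The reference method yields a 69.7 kcal/mol barrier in electronic energy above the minimum at the reactant end of the path at ωB97M-V/def2-TZVP//B3LYP-D3(BJ)/def2-SVP in the gas phase. Set against this last figure, the blind forecast of 68.0 kcal/mol for the barrier in electronic energy above the minimum at the reactant end of the path at ωB97M-V/def2-TZVP//B3LYP-D3(BJ)/def2-SVP in the gas phase came out 1.7 kcal/mol too low, which counts as a hit.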